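Look at what hangs on the chain in these two molecules, `C[Si](C)(C)[C:9](/[CH:5]=[N:4]/C)=[C:3](\C)[CH3:8]` and `CC(C)[C:9](/[CH:5]=[N:4]/C)=[C:3](\C)[CH3:8]`. C9 carries the trimethylsilyl group in the first and the isopropyl group in the second, and everything else is the same. Next to C9 on one side stands C3 with its two methyl groups, and C8 is one of them. On the other side stands C5, joined by a double bond to N4, and N4 carries a methyl group of its own.

What happens? Here is the step, drawn for the trimethylsilyl member: `C[Si](C)(C)[C:9](/[CH:5]=[N:4]/C)=[C:3](\C)[CH3:8]>>C[Si](C)(C)/[C:9](=[CH:5]/[NH:4]C)[C:3](C)=[CH2:8]`. H8 leaves C8 and lands on N4: H8-N4 forms and H8-C8 breaks. Along the chain, C8-C3 rises to a double bond, C3-C9 drops to a single bond, C9-C5 rises to a double bond and C5-N4 drops to a single bond.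

Where does the changed group sit, then? On C9, in the middle of that chain, an atom that neither gains nor loses a neighbour.

What would you expect from the structures alone? The forecaster reasoned that H8 would cross closer to a proton than to a hydride. The forecaster pictured partial negative charge gathering on C9 at the transition state. It argued that a trimethylsilyl group should stabilize such charge, whereas an isopropyl group should slightly disfavor it. The forecaster judged that the size of the two groups should make little difference. The forecaster also expected alkyl groups to gain more from alkene substitution than silyl groups, and that this lean should be felt in part in the barrier. The forecaster concluded that the trimethylsilyl member would have the lower barrier and named a gap in advance.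

Energies are given in electronic energy at ωB97M-V/def2-TZVP//B3LYP-D3(BJ)/def2-SVP in the gas phase, unless something else is named, and a barrier is counted from the reactant at its lowest located minimum. Now the direction. The blind forecast that the trimethylsilyl member would have the lower barrier holds: the barrier in electronic energy above the reactant at its lowest located minimum at ωB97M-V/def2-TZVP//B3LYP-D3(BJ)/def2-SVP in the gas phase for the isopropyl member, 27.9 kcal/mol, is higher than that for the trimethylsilyl member, 26.7 kcal/mol. In the calculation, the barrier in electronic energy above the reactant at its lowest located minimum at ωB97M-V/def2-TZVP//B3LYP-D3(BJ)/def2-SVP in the gas phase of the trimethylsilyl member lies 1.2 kcal/mol below that of the isopropyl member. The blind forecast of 2.0 kcal/mol for the gap by which the trimethylsilyl member would lie below the other, both barriers taken in electronic energy above the reactant at its lowest located minimum at ωB97M-V/def2-TZVP//B3LYP-D3(BJ)/def2-SVP in the gas phase, came out 0.8 kcal/mol too large, which counts as a hit.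

Now open up each transition state. By bond order is meant the Wiberg bond order in the IAO basis, at B3LYP-D3(BJ)/def2-SVP. Where do the two bonds to H8 stand? Take the trimethylsilyl member: H8-C8 and H8-N4 are about equally far along at the transition state of the trimethylsilyl member. Turn to the isopropyl member, and you find that at the transition state of the isopropyl member, H8-C8 and H8-N4 are about equally far along. And the place of the saddle point on the path? The transition state is central in both members. Now compare the two structures directly: the two members are about the same in the H8-N4 distance, the H8-C8 distance, the mean share of their change in bond order that the two forming and breaking bonds have made and the synchronicity, all at the transition state.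

Where does the step end? The reaction energy in electronic energy between the separate, relaxed molecules of the two sides at ωB97M-V/def2-TZVP//B3LYP-D3(BJ)/def2-SVP in the gas phase for the isopropyl member, 2.8 kcal/mol, is higher than that for the trimethylsilyl member, -1.1 kcal/mol.

How far does all this hang on the method? See for yourself: the barrier in electronic energy above the reactant at its lowest located minimum at B3LYP-D3(BJ)/def2-SVP in the gas phase for the trimethylsilyl member, 22.2 kcal/mol, is lower than that for the isopropyl member, 24.0 kcal/mol.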